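`CO[C:4]([CH:3]=[CH2:7])=[CH2:9].C/[CH:1]=[CH:5]/C#N>>CO[C:4]1=[CH:3][CH2:7][C@@H:5](C#N)[C@H:1](C)[CH2:9]1`

`N#C[C:4]([CH:3]=[CH2:7])=[CH2:9].C/[CH:1]=[CH:5]/C#N>>C[C@@H:1]1[CH2:9][C:4](C#N)=[CH:3][CH2:7][C@H:5]1C#N`

Read from left to right, both reactions drawn here are of one class: each is a Diels-Alder reaction.

In the methoxy member and the cyano member alike, the dienophile is the same molecule: a trans alkene with a double bond between C1 and C5, a methyl group on C1 and a cyano group on C5. The diene in each is a chain of four carbons, C7, C3, C4 and C9, with double bonds at C7-C3 and C4-C9. In both reactions two bonds form, C7-C5 and C9-C1. C7-C3 drops to a single bond, C4-C9 drops to a single bond, C5-C1 drops to a single bond, and C3-C4 rises to a double bond. The transition state in each is endo, with the cyano group on C5 as the reference group. The one group that is changed sits on C4: a methoxy group, joined through its oxygen, in the methoxy member, and a cyano group, joined through its carbon, in the cyano member. C4 is an inner carbon of the diene. It takes on no new partner, and it stands directly next to C9, where a new bond forms. Each product is a cyclohexene, a six-membered ring of C4, C3, C7, C5, C1 and C9, with its double bond at C3-C4. The ring carries the varied group on C4, the cyano group on C5 and the methyl group on C1.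

One set of geometries, from the gas phase, serves both media; gaps of 1.0 kcal/mol or less are left uncalled; the zero of both barriers is the separated molecules; the kind of energy and the level stay the same throughout: electronic energy, at B3LYP-D3(BJ)/def2-SVP.

For the methoxy member the barrier in the gas phase is 14.9 kcal/mol, for the cyano member it is 15.3 kcal/mol: 0.4 kcal/mol apart, and so too close to call.

In a conductor-like polarizable continuum model of acetonitrile one finds a barrier of 16.0 kcal/mol for the methoxy member and of 13.9 kcal/mol for the cyano member, a gap of 2.1 kcal/mol with the cyano member as the lower.

With the change of medium the methoxy member's barrier moves by +1.1 kcal/mol and the cyano member's by -1.4 kcal/mol: the gap (the cyano member's barrier less the methoxy member's) goes from +0.4 kcal/mol to -2.1 kcal/mol and so moves by 2.5 kcal/mol.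

With 3,459 pairs of 3,704 reactions of this class counted, by size, the median move is 0.8 kcal/mol for a barrier and 0.4 kcal/mol for a gap, and eight gaps of ten move by 1.0 kcal/mol or less; 2,014 of the pairs have a gap that is called in the gas phase: in the conductor-like model of acetonitrile the order is kept in 1,714 of these, turned round in 3 and too close to call in 297; this pair is one of those counted.

For a further pair of this class, the gap in the conductor-like model of acetonitrile is estimated as the gap in the gas phase, plus or minus 1.0 kcal/mol in eight cases of ten; the barriers themselves move at least twice as far: 0.8 kcal/mol in the median against 0.4 kcal/mol; what is counted is how the change of medium carries through a pair, not the error of the continuum model.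

Here the gap moves by 2.5 kcal/mol and so lies beyond the 1.0 kcal/mol that eight of ten keep; the order of the two is too close to call in the gas phase and called in the conductor-like model of acetonitrile, with the cyano member the lower.

How often such an estimate holds was counted on some computed cases of the class; for further cases it may hold less often.

Outside that comparison, on the same geometries, the more reliable ωB97M-V/def2-TZVP gives gas-phase barriers of 22.2 kcal/mol for the methoxy member and 22.0 kcal/mol for the cyano member.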